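In `C[S:3]C`, the sulfur atom S3 carries two methyl groups and no oxygen. In `N#Cc1cccc([C:9](=[O:1])[O:8][OH:2])c1`, a chain of atoms runs from C9 through O8 and O2 to H2. C9 also bears the doubly bonded O1 and stands on a benzene ring, and the same ring carries a cyano group in the meta position. The step as drawn is `C[S:3]C.N#Cc1cccc([C:9](=[O:1])[O:8][OH:2])c1>>C[S:3](C)=[O:2].N#Cc1cccc([C:9]([OH:1])=[O:8])c1`. The step drawn here, read from left to right, is an oxidation of a sulfide or thiophene at sulfur by a peracid.

A comparison of the two sides shows what has to change. S3-O2 forms and O2-O8 breaks, which moves O2 from the peracid to sulfur. H2-O1 forms and O2-H2 breaks, which moves H2 from O2 to O1. O8-C9 rises to a double bond and C9-O1 drops to a single bond, so O1 becomes the hydroxyl oxygen of the acid on the right and O8 its carbonyl oxygen. Two bonds form and two break, and O2 ends on S3 alone. The right side holds `CS(C)=O` and `N#Cc1cccc(C(=O)O)c1`, and the cyano group stands there as it stood on the left.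

The path is followed here from the reactant end to the product end. The path has a single stage. For the energies, the level is B3LYP-D3(BJ)/def2-SVP in the gas phase and the energies are given in electronic energy, unless something else is named; a barrier is counted from the complex of the two partners. For the bonds, bond orders are Wiberg bond orders in the IAO basis and charges are IAO charges.

The atom to look at is O2, which stands between S3 and O8 in the changes listed above. The calculation finds that 24% into the stretch of the path in which the bonds change, the electronic energy at B3LYP-D3(BJ)/def2-SVP in the gas phase stands at 10.4 kcal/mol above the complex of the two partners; S3-O2 is 2.32 Å long (bond order 0.29), H2-O1 is 1.75 Å long (0.10), O2-H2 is 0.99 Å long (0.75), O2-O8 is 1.67 Å long (0.67). Where does the transition state lie? The transition state comes at 36% of the stretch of the path in which the bonds change. The path has an 11.1 kcal/mol barrier in electronic energy above the complex of the two partners at B3LYP-D3(BJ)/def2-SVP in the gas phase, beside a 17.1 kcal/mol barrier in electronic energy above the complex of the two partners at ωB97M-V/def2-TZVP//B3LYP-D3(BJ)/def2-SVP in the gas phase. How far have the bond changes come there? Judged by how far the bond changes have come, the transition state is early. Which bonds have come further at that point? At the transition state, O2-O8 is further along than O2-H2, and at the transition state, S3-O2 is further along than O2-H2.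

Do the bonds change together or one after the other? Along the path O2-O8 changes before O2-H2, and along the path S3-O2 changes before O2-H2. Along the path H2-O1 and O2-H2 change together. H2-O1 is half changed at 89% of the stretch of the path in which the bonds change, and O2-H2 is half changed at 92% of that stretch.

The atom to look at next is H2, with O2 on one side and O1 on the other. Then, on the computed path, 99% into the stretch of the path in which the bonds change, the electronic energy at B3LYP-D3(BJ)/def2-SVP in the gas phase stands at 17.1 kcal/mol below the complex of the two partners; S3-O2 is 1.60 Å long (bond order 1.07), H2-O1 is 1.14 Å long (0.58), O2-H2 is 1.45 Å long (0.27), O2-O8 is 2.33 Å long (0.02). In the calculation, at 99% of that stretch the path is not yet at its end: the energy there lies 29.4 kcal/mol above the minimum at the product end of the path. The step has a reaction energy of -46.5 kcal/mol in electronic energy between the minima at the two ends of the path at B3LYP-D3(BJ)/def2-SVP in the gas phase. A basis as small as def2-SVP describes oxidised sulfur poorly. For steps of this kind the more reliable ωB97M-V/def2-TZVP puts the reaction energy about 10 kcal/mol lower than B3LYP-D3(BJ)/def2-SVP does, which would make it about -56 kcal/mol for this step.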